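Let's walk through this one together. Begin with what the forecaster could see: the structures, the bonds that change, the level of theory, the medium, and the questions being asked. What could it not see? It could not see a single number from the calculation. You start in the same position, so here is the reaction as drawn: `C[N+:2](C)(C)[N-:1][C:7](=[O:8])[c:3]1cccc(C#N)c1>>C[N:2](C)C.N#Cc1ccc[c:3]([N:1]=[C:7]=[O:8])c1`.

Read the left side slowly. N2 carries three methyl groups and a formal positive charge. Its neighbour N1 carries a formal negative charge and is joined to the carbonyl carbon C7. C7 holds O8 and the ring carbon C3, and the ring has a cyano group at the meta position. The right side holds two separate molecules, the free amine and an isocyanate in which the ring now stands on N1.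

Which bonds must change? C3-N1 forms, C3-C7 breaks and N1-N2 breaks, while C7-N1 rises to a double bond.

As drawn, from left to right, this step is a Curtius-type rearrangement of an N-acyl aminimide, the carbon group passing from the acyl carbon to nitrogen as the tertiary amine leaves.

What would you reason from that alone? The forecaster pictured the ring bridging C7 and N1 at the transition state. It reasoned that the negative charge on N1 would be spread into O8, and that breaking N1-N2 while building the new carbon-nitrogen bond should cost energy. The forecaster expected the pi system of the ring to interact with both C7 and N1 in that bridge. It also thought that the cyano group would make the ring a poorer migrating group and nudge the barrier upward. The forecaster concluded that neither bond breaking nor bond making should be complete at the transition state, and that this transition state should be central. It guessed a stretched C3-C7 and a C3-N1 that would still be long, and it attached a figure to each of these lengths and to the barrier.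

Now open the calculation, and take the bond that the ring leaves. The path opens with C3-C7 at 1.51 Å at the reactant end of the path. The saddle point then shows C3-C7 at 1.67 Å at the transition state. The forecast of 1.80 Å for C3-C7 is 0.13 Å longer than the calculated value and counts as a hit.

And the bond that the ring makes? The new bond ends up as C3-N1 at 1.39 Å at the product end of the path. The saddle point shows C3-N1 at 1.88 Å at the transition state. The forecast of 2.05 Å for C3-N1 is 0.17 Å longer than the calculated value.

What about N1-N2, the bond to the departing amine? You start from N1-N2 at 1.46 Å at the reactant end of the path and arrive at N1-N2 at 2.17 Å at the transition state.

Lengths tell you only part of the story, so turn to the electrons, with a word on the measure: the charges are IAO charges and the bond orders are of Wiberg's kind, in the IAO basis, at B3LYP-D3(BJ)/def2-SVP. Look at the three bonds of the drawing side by side: the saddle point has N1-N2 with a bond order of 0.27 at the transition state, next to C3-C7 with a bond order of 0.59 and C3-N1 with a bond order of 0.39. The two remaining bonds around the carbonyl carbon stand at C7-N1 with a bond order of 1.64 and C7-O8 with a bond order of 1.67.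

You can follow the departing nitrogen through its charge: the path opens with N2 with a charge of 0.17 e at the reactant end of the path and reaches N2 with a charge of -0.11 e at the transition state. The ring carbon that moves opens with C3 with a charge of -0.03 e at the reactant end of the path and reaches C3 with a charge of 0.04 e at the transition state.

How far has each bond come? N1-N2 has covered 73% of the way to its product bond order. Next, C3-C7 has covered 40% of the way to its product bond order. For the new bond, C3-N1 has covered 36% of the way to its product bond order. At the transition state, N1-N2 is further along than C3-N1, and N1-N2 is further along than C3-C7 at the transition state. Put the three on one scale: on average the three forming and breaking bonds stand at 50% of their change in bond order at the transition state. The blind forecast that the transition state would be central holds: this is a central transition state.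

That leaves the energy, and you need to know how it is counted. What follows is electronic energy at ωB97M-V/def2-TZVP on geometries from B3LYP-D3(BJ)/def2-SVP in the gas phase wherever nothing else is named, with each barrier counted from the minimum at the reactant end of the path. Where does the step end up? The two ends of the path differ by a reaction energy of -20.6 kcal/mol in electronic energy between the minima at the two ends of the path at ωB97M-V/def2-TZVP//B3LYP-D3(BJ)/def2-SVP in the gas phase. And how high is the climb between them? The climb comes out as a 41.3 kcal/mol barrier in electronic energy above the minimum at the reactant end of the path at ωB97M-V/def2-TZVP//B3LYP-D3(BJ)/def2-SVP in the gas phase. The blind forecast of 33.0 kcal/mol for the barrier in electronic energy above the minimum at the reactant end of the path at ωB97M-V/def2-TZVP//B3LYP-D3(BJ)/def2-SVP in the gas phase lies 8.3 kcal/mol under the calculated value.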